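On seeing the structures, the forecaster thought of the two quaternary carbons that the reaction would create: `COC(=O)[c:9]1c(=O)o[cH:7][cH:6][cH:4]1.C[C:8](Cl)=[CH2:5]>>COC(=O)[C@:9]12C(=O)O[C@H:7]([CH:6]=[CH:4]1)[CH2:5][C@:8]2(C)Cl`. As drawn, from left to right, this step is a Diels-Alder reaction of a 2-pyrone with an alkene. Partner A is `COC(=O)[c:9]1[cH:4][cH:6][cH:7]oc1=O`, which bears C4, C6, C7 and C9, and partner B is `[CH2:5]=[C:8](C)Cl`, which bears C5 and C8. Partner A is a six-membered lactone ring with the ester group on C9, and C7 is the ring carbon bonded to the ring oxygen. Partner B carries a methyl group and a chlorine on C8, and C5 is its methylene end. Two bonds form, C9-C8 and C7-C5, so a new bridge spans the ring of partner A. In the drawn product C4-C6 is a double bond, while C9-C4, C6-C7 and C8-C5 are single bonds.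

The forecaster reasoned that joining two such carbons would be costly, and it expected C9-C8 to stay long at the transition state. The forecaster expected C7-C5 to be fairly advanced at that point, with two open centres at its ends. The forecaster assumed that the ester group on C9 and the ring oxygen next to C7 would pair each end of partner A with the matching end of partner B. It inferred that this pairing should make the two bonds unequal in length. The forecaster judged partner B to be a weak dienophile and partner A to be a stabilised ring, and it expected no strong activation of the pairing. It reasoned that the barrier above the complex of the two partners should be set by that weak pairing. Weighing the partly formed bond against the long one, the forecaster concluded that the transition state should be central overall.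

Now the geometry of the saddle point. The calculated structure has C9-C8 measuring 2.64 Å at the transition state. The forecast of 2.55 Å for C9-C8 was 0.09 Å too short, which counts as a hit. The optimised structure likewise has C7-C5 measuring 1.93 Å. The forecast of 2.15 Å for C7-C5 was 0.22 Å too long. For comparison, the finished bonds stand at C9-C8 measuring 1.58 Å at the product end of the path and C7-C5 measuring 1.53 Å.

By bond order is meant the Wiberg bond order in the IAO basis, by charge the IAO charge, at B3LYP-D3(BJ)/def2-SVP. The two new bonds stand at a C9-C8 bond order of 0.22 at the transition state and a C7-C5 bond order of 0.53. In the ring of partner A the three bonds show a C4-C6 bond order of 1.52, a C9-C4 bond order of 1.33 and a C6-C7 bond order of 1.25. In partner B the old double bond shows a C8-C5 bond order of 1.40. C9-C8 has covered 23% of the way to its product bond order, and C7-C5 has covered 54% of the way to its product bond order. The two forming bonds have made 39% of their change in bond order on average. The blind forecast that the transition state would be central does not hold: the transition state is early. The calculation assigns the path a synchronicity of 0.61 at the transition state, and along the path the bonds change in one stage.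

Charge moves between the partners: partner A has taken up 0.13 e of charge at the transition state, and partner B has given up 0.13 e of charge at the transition state. Among the frontier orbitals, the gap from the HOMO of partner A to the LUMO of partner B at B3LYP-D3(BJ)/def2-SVP, 6.9 eV, is larger than the gap from the HOMO of partner B to the LUMO of partner A at B3LYP-D3(BJ)/def2-SVP, 4.5 eV.

Energy comes next. Barriers are counted from the complex of the two partners; unless something else is named they are given in electronic energy, in the gas phase, at ωB97M-V/def2-TZVP//B3LYP-D3(BJ)/def2-SVP. The cost of bending the two partners into their saddle-point shapes is the first item: the electronic distortion energy of partner A at B3LYP-D3(BJ)/def2-SVP in the gas phase, 22.7 kcal/mol, is larger than that of partner B, 13.7 kcal/mol. Against this distortion stands an electronic interaction energy of -22.0 kcal/mol between the two distorted partners at the transition state at B3LYP-D3(BJ)/def2-SVP in the gas phase. The step as a whole has a reaction energy in electronic energy between the minima at the two ends of the path at ωB97M-V/def2-TZVP//B3LYP-D3(BJ)/def2-SVP in the gas phase that comes to -20.4 kcal/mol. Going from the gas phase to the SMD (solvation model based on density) continuum model of acetonitrile at B3LYP-D3(BJ)/def2-SVP, in electronic energy, moves the barrier, counted from the separated molecules, by 0.7 kcal/mol, which counts as about the same. For the height of the saddle point itself, the barrier in electronic energy above the complex of the two partners in the gas phase, always with the saddle point and the minima on both sides as optimised at B3LYP-D3(BJ)/def2-SVP, comes to 24.7 kcal/mol at B3LYP-D3(BJ)/def2-SVP, 26.8 kcal/mol at B3LYP-D3(BJ)/def2-TZVP, 26.2 kcal/mol at M06-2X/6-311+G(d,p), 27.1 kcal/mol at ωB97X-D/def2-SVP and 28.0 kcal/mol at ωB97M-V/def2-TZVP. The blind forecast of 24.0 kcal/mol for the barrier in electronic energy above the complex of the two partners at ωB97M-V/def2-TZVP//B3LYP-D3(BJ)/def2-SVP in the gas phase was 4.0 kcal/mol too low.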